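Student: the same diene and the same alkene can join in two orientations, so what separates the para path from the meta path?

Let us begin with what the two paths share. Both start from `C[C:9]1=[CH:8]C[CH:3]=[CH:4]1`, a five-membered ring that carries a methyl group on C9, and from `N#C[C:2](C#N)=[CH2:5]`, an alkene with two cyano groups on C2 and a plain methylene end at C5. In both paths the ends of the diene, C8 and C3, each take up one carbon of the alkene. In both, C9-C4 rises to a double bond. In both, C8-C9 drops to a single bond, and C4-C3 drops to a single bond too. The bond between C2 and C5 of the alkene goes the same way. The reacting atoms form a ring of six atoms at each saddle point.

The fork lies in which end meets which. C8 is the diene end next to the carbon that bears the methyl group; C3 is the other end. On the para path, written out as `C[C:9]1=[CH:8]C[CH:3]=[CH:4]1.N#C[C:2](C#N)=[CH2:5]>>C[C:9]1=[CH:4][C@H:3]2C[C@@H:8]1[CH2:5][C:2]2(C#N)C#N`, C8-C5 forms and C3-C2 forms, which gives `C[C:9]1=[CH:4][C@H:3]2C[C@@H:8]1[CH2:5][C:2]2(C#N)C#N`. On the meta path C8-C2 forms and C3-C5 forms, which gives `CC1=C[C@@H]2C[C@H]1C(C#N)(C#N)C2`. That leaves several things open. Do the two new bonds of each path close to the same extent at the saddle point? Does the methylene end or the dicyano end come closer to the diene? How high is each barrier?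

Take the para path and look at its geometry. The optimised saddle point has lengths of 1.99 Å for C8-C5 and 2.77 Å for C3-C2 at the para transition state. Lengths are one yardstick and bond orders are another; for these, the bond orders are of Wiberg's kind, in the IAO basis, at B3LYP-D3(BJ)/def2-SVP. On that yardstick C8-C5 stands at 49% of its change in bond order at the para transition state, while C3-C2 stands at 14% of its change in bond order. As for the sequence, at the para transition state, C3-C2 is less advanced than C8-C5.

Now the meta path, with the alkene turned round. Here C8-C2 at the meta transition state, 2.71 Å, is longer than C3-C5, 1.99 Å. In bond order, C3-C5 stands at 50% of its change in bond order at the meta transition state, and C8-C2 stands at 16% of its change in bond order. For this saddle point too the calculation orders the pair: at the meta transition state, C8-C2 is less advanced than C3-C5. Note which alkene carbon is involved each time: C5, the methylene end, belongs to C8-C5 on the para path and to C3-C5 on the meta path, and C2 carries the two cyano groups in both. Where along the way do these saddle points lie? According to the bond orders, the transition state is early in both paths.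

With the geometries in hand we can ask about energies, and a convention is needed: the level is ωB97M-V/def2-TZVP//B3LYP-D3(BJ)/def2-SVP in the gas phase and the energies are given in electronic energy, unless something else is named; a barrier is counted from the separated molecules. What do the two products have to say? In the calculation, the reaction energy in electronic energy between the separate, relaxed molecules of the two sides at ωB97M-V/def2-TZVP//B3LYP-D3(BJ)/def2-SVP in the gas phase on the meta path, -33.8 kcal/mol, and that on the para path, -33.7 kcal/mol, are about the same.

Then the barriers, counted from the common starting pair. The calculation finds that going from the meta path to the para path lowers the barrier in electronic energy above the separated molecules at ωB97M-V/def2-TZVP//B3LYP-D3(BJ)/def2-SVP in the gas phase by 1.2 kcal/mol, from 6.2 kcal/mol to 5.0 kcal/mol. The verdict is that the para path is favoured over the meta path, of the paths computed.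

One more question remains: what do the barriers look like at the level at which the geometries themselves were optimised? There, the barrier in electronic energy above the separated molecules at B3LYP-D3(BJ)/def2-SVP in the gas phase on the meta path, -0.3 kcal/mol, and that on the para path, -0.9 kcal/mol, are about the same.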